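`[N-:8]=[N+:9]=[O:1].CC(=O)OC[CH:3]=[C:5](C)C`

Five atoms carry every change in this step: O1, N9 and N8 of `[N-:8]=[N+:9]=[O:1]`, and C3 and C5 of `CC(=O)OC[CH:3]=[C:5](C)C`. At the saddle point these reacting atoms form a ring of five atoms. What do the drawn structures alone tell? O1 sits at one end of the three-atom chain and N8 at the other, with N9 between them. C3 bears a hydrogen and the methylene group that leads to the acetate ester; C5 bears two methyl groups. O1-C3 forms and N8-C5 forms, and these are the two new bonds. C3-C5 drops to a single bond, and so does O1-N9. The product is `CC(=O)OC[C@@H:3]1[O:1][N:9]=[N:8][C:5]1(C)C`, a ring in which N9 and N8 stay joined by a double bond.

So much for the drawing. What has to be known next is the height of the climb, and a height means nothing until its convention is fixed. For what comes below, the level is B3LYP-D3(BJ)/def2-SVP in the gas phase and the energies are given in electronic energy, unless something else is named; a barrier is counted from the separated molecules. The saddle point and the minima on both sides were optimised at that level; the other two levels are single points on those same structures.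

How high, then, is the barrier at the geometry's own level, and what does each of the other two levels make of it? Taken one level after another, on the geometries optimised at B3LYP-D3(BJ)/def2-SVP, the saddle point's and those of the minima on both sides, the barrier in electronic energy above the separated molecules in the gas phase comes to 24.6 kcal/mol at B3LYP-D3(BJ)/def2-SVP, 27.7 kcal/mol at M06-2X/6-31G(d) and 30.0 kcal/mol at ωB97X-D/6-311+G(d,p).

A sceptic asks about the other side of the step as well: what does ring closure return? At the geometry's own level the calculation finds a -8.1 kcal/mol reaction energy in electronic energy between the separate, relaxed molecules of the two sides at B3LYP-D3(BJ)/def2-SVP in the gas phase. The second level in the series yields a -18.9 kcal/mol reaction energy in electronic energy between the separate, relaxed molecules of the two sides at M06-2X/6-31G(d)//B3LYP-D3(BJ)/def2-SVP in the gas phase. For the third, the computed value is a -11.6 kcal/mol reaction energy in electronic energy between the separate, relaxed molecules of the two sides at ωB97X-D/6-311+G(d,p)//B3LYP-D3(BJ)/def2-SVP in the gas phase.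

Now the question a reader of any quoted barrier has to put: by how much does the number differ once the level is exchanged and the structures are kept? For the second level, set against B3LYP-D3(BJ)/def2-SVP, M06-2X/6-31G(d)//B3LYP-D3(BJ)/def2-SVP raises the barrier, counted from the separated molecules, by 3.1 kcal/mol, both in electronic energy in the gas phase. For the third level, set against B3LYP-D3(BJ)/def2-SVP, ωB97X-D/6-311+G(d,p)//B3LYP-D3(BJ)/def2-SVP raises the barrier, counted from the separated molecules, by 5.4 kcal/mol, both in electronic energy in the gas phase.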